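The forecaster had the drawn structures, the bonds that change, the level and the medium. It had no number from the calculation. The reaction as drawn is `[F:6][C:2][F:8].CC(C)(c1ccc(Br)cc1)[C:5]#[CH:1]>>CC(C)(c1ccc(Br)cc1)[C:5]1=[CH:1][C@:2]1([F:6])[F:8]`.

As drawn, from left to right, this step is an addition of a singlet carbene to an alkyne (a cyclopropene forms).

Partner A is `[F:6][C:2][F:8]`, which bears C2, F6 and F8, and partner B is `[CH:1]#[C:5]C(C)(C)c1ccc(Br)cc1`, which bears C1 and C5.

What can be read off the drawing? C2 carries two fluorine atoms and nothing else. C1 is the terminal alkyne carbon with its hydrogen. C5 is bonded to a quaternary carbon, which bears two methyl groups and a bromophenyl ring. Two bonds form, C2-C1 and C2-C5. The triple bond C1-C5 is drawn as a double bond in the product. The product holds a three-membered ring.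

How high should the barrier be? The forecaster reasoned that the fluorine lone pairs would donate into the empty orbital on the carbene carbon. It concluded that this carbene should be far less electrophilic than one without fluorine. The forecaster argued that the step should therefore have a real barrier. It also reasoned that an alkyne should be a poorer partner than an alkene.

Which forming bond should be the shorter one? The forecaster pictured C2 leaning toward the terminal carbon C1. It judged that C1 should be the more accessible end. Positive character building on C5 should find support in the adjacent quaternary carbon. The forecaster expected C2-C1 to be shorter than C2-C5 at the transition state.

Where on the path should the saddle point lie? The forecaster reasoned that the step should release a great deal of energy. It expected an early transition state because of that release. Both forming bonds should still be long there, and the triple bond should have stretched only slightly.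

Now to the calculation, and to the question of whether anything lies between the partners and the product. The path has a single stage. The saddle point on that path has a single imaginary frequency of 381i cm-1.

How long are the forming bonds at that point? The optimised structure has C2-C1 at 2.53 Å at the transition state. The forecast of 2.20 Å for C2-C1 was 0.33 Å too short. Beside it stands C2-C5 at 1.96 Å. Turning to that distance, the forecast of 2.50 Å for C2-C5 was 0.54 Å too long. C2-C5 at the transition state, 1.96 Å, is shorter than C2-C1, 2.53 Å. For scale, the ring in the product has C2-C1 at 1.45 Å at the product end of the path and C2-C5 at 1.45 Å. In the motion across the saddle point, of the stretching of the two forming bonds in the imaginary mode, C2-C5 makes up 77%.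

How far have the bonds changed by then? For this question, bond orders are Wiberg bond orders in the IAO basis and charges are IAO charges, at B3LYP-D3(BJ)/def2-SVP. The saddle point shows C2-C1 with a bond order of 0.35 at the transition state and C2-C5 with a bond order of 0.41, with C1-C5 with a bond order of 2.48 beside them. Each fluorine stays attached to the carbene carbon, with F6-C2 with a bond order of 1.06 and C2-F8 with a bond order of 1.06. C2-C1 has covered 33% of the way to its product bond order, and C2-C5 has covered 40% of the way to its product bond order. The two forming bonds have made 36% of their change in bond order on average. The calculation also assigns a synchronicity of 0.90 at the transition state. On where the saddle point lies along the path, the blind forecast that the transition state would be early holds: the saddle point is early.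

Which pair of frontier orbitals lies closer in energy? The gap from the HOMO of partner B to the LUMO of partner A at B3LYP-D3(BJ)/def2-SVP, 4.2 eV, is smaller than the gap from the HOMO of partner A to the LUMO of partner B at B3LYP-D3(BJ)/def2-SVP, 7.6 eV.

How much charge has crossed between the partners at the saddle point? Partner A has taken up 0.10 e of charge at the transition state, and partner B has given up 0.10 e of charge at the transition state.

Now the energies, where barriers are counted from the separated molecules; unless something else is named they are given in electronic energy, in the gas phase, at ωB97X-D/def2-TZVP//B3LYP-D3(BJ)/def2-SVP. What does it cost to bring each partner into its shape at the saddle point? The electronic distortion energy of partner B at B3LYP-D3(BJ)/def2-SVP in the gas phase, 7.1 kcal/mol, is larger than that of partner A, 0.6 kcal/mol. Once the attraction between the distorted partners enters, the account closes: the 0.6 kcal/mol of electronic energy to distort partner A, the 7.1 kcal/mol of electronic energy to distort partner B and the electronic interaction energy of -3.5 kcal/mol between them add up to the barrier of 4.2 kcal/mol in electronic energy above the separated molecules at B3LYP-D3(BJ)/def2-SVP in the gas phase.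

What does the step release, and what is the climb at the reference level? The step as a whole comes with a reaction energy in electronic energy between the separate, relaxed molecules of the two sides at ωB97X-D/def2-TZVP//B3LYP-D3(BJ)/def2-SVP in the gas phase that comes to -52.9 kcal/mol. The climb to the saddle point, finally, is a barrier in electronic energy above the separated molecules at ωB97X-D/def2-TZVP//B3LYP-D3(BJ)/def2-SVP in the gas phase that comes to 10.9 kcal/mol. The blind forecast of 10.0 kcal/mol for the barrier in electronic energy above the separated molecules at ωB97X-D/def2-TZVP//B3LYP-D3(BJ)/def2-SVP in the gas phase was 0.9 kcal/mol too low, which counts as a hit.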